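`CCC(=O)N1CCC[C@@H](n2c3nc(Nc4ccc(N5CCN(C)CC5)c(C)c4)ncc3[c:8]([CH3:2])[c:10](-[c:1]3[cH:3]cc(F)c[c:9]3[Cl:6])[c:7]2=[O:5])C1`
`CC(C)(C)c1nnc(-c2c(C3CC3)[n:16](-[c:13]3ccc(Cl)cc3)[c:18](-[c:11]3[c:15]([Cl:14])cc(Cl)c[cH:17]3)[n:12]2)s1`

The C1-C10 bond is the moving part of compound P, drawn here: `CCC(=O)N1CCC[C@@H](n2c3nc(Nc4ccc(N5CCN(C)CC5)c(C)c4)ncc3[c:8]([CH3:2])[c:10](-[c:1]3[cH:3]cc(F)c[c:9]3[Cl:6])[c:7]2=[O:5])C1`. It joins a benzene ring, with a fluorine opposite C1, to a six-membered pyridone ring fused to a pyrimidine. The pyridone nitrogen carries a piperidine whose own nitrogen holds a propanoyl group, and the pyrimidine carries an amine nitrogen leading to a further benzene ring with a methyl group and a methylpiperazine.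

The C11-C18 bond is the moving part of compound Q, drawn here: `CC(C)(C)c1nnc(-c2c(C3CC3)[n:16](-[c:13]3ccc(Cl)cc3)[c:18](-[c:11]3[c:15]([Cl:14])cc(Cl)c[cH:17]3)[n:12]2)s1`. It joins a benzene ring, with a chlorine opposite C11, to a five-membered imidazole. The remaining imidazole carbons hold a cyclopropyl group and a thiadiazole capped by a tert-butyl group.

The step, each time, is a turn about the single bond between two aromatic rings, through the point where they lie in one plane.

The benzene sides run alike in the drawings: C1 sits between C3 and C9, C11 between C15 and C17, and each ring has a chlorine on one edge of the axis and a hydrogen on the other. The halogen opposite each axis carbon lies on the line of the axis and stays in place during the turn. The partner rings part ways: C10 sits between carbon atoms in the pyridone, C18 between nitrogen atoms in the imidazole.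

More than the nearest groups differs between them.

Of the four atoms beside the axis of compound P, C9 bears a chlorine, C3 bears a hydrogen, C8 bears a methyl group and C7 bears a carbonyl oxygen. Which neighbours meet when the rings pass through a common plane? At the transition state C9 of compound P faces C7 and C3 faces C8. The angle between the two ring planes of compound P goes from about 80° in the first minimum to 8° at the transition state and to about 80° in the second minimum. The torsion angle C9-C1-C10-C8 of compound P measures 172° at the transition state. C1-C10 of compound P is 1.49 Å at all three points. In the first minimum the angle C1-C10-C7 of compound P is 114°, at the transition state 122°, in the second minimum 115°. At the transition state Cl6···O5 of compound P is down to 2.72 Å. H3···H2 of compound P at 2.06 Å is the closest contact on its side at the transition state.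

Next to the axis of compound Q, N16 bears an aryl ring, N12 is bare, C15 bears a chlorine and C17 bears a hydrogen. In the flat form of compound Q C15 lines up with N12, and C17 with N16. The twist about C11-C18 of compound Q goes from about 80° in the first minimum to 0° at the transition state and to about 80° in the second minimum. Cl14···N12 of compound Q at 2.87 Å is the closest contact on its side at the transition state. The aryl group on N16 is a benzene ring with a chlorine opposite C13, attached through a further single bond between rings. N16-C13 of compound Q turns as well on the way.

All of this is for the gas phase, in electronic energy, with barriers taken from the minimum where the turn starts.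

OrbMol v2 mimics ωB97M-V/def2-TZVPD; it is a neural network potential and no DFT calculation; each barrier comes from one starting conformer only.

One saddle point was located for each; other ways were not computed.

The calculation gives a climb of 29.2 kcal/mol to the saddle point for compound P. 0.1 kcal/mol parts the two ends of compound P, which count as level. Against that stands a climb of 7.0 kcal/mol to the saddle point for compound Q. 0.0 kcal/mol parts the two ends of compound Q, which count as level. Which drawing carries the higher barrier, the six-membered partner with its oxygen and methyl flanks, or the five-membered partner with its nitrogen flanks?

Compound Q passes over a barrier 22.2 kcal/mol lower than that of compound P.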